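Begin with what the forecaster could see: it could see the structures and the bonds that change, and it could see no number from the calculation. Here is the step as it was drawn: `C[B:4](C)[CH2:9]/[CH:1]=[CH:7]\C1CCC1>>C[B:4](C)[C@@H:7](C1CCC1)[CH:1]=[CH2:9]`. The step drawn here, read from left to right, is a 1,3-borotropic shift of an allylboron compound.

What can you read off the drawing? On the left, B4 carries two methyl groups and sits on C9, one end of the three-carbon chain C9, C1, C7. C1 and C7 share the double bond, and C7 bears the cyclobutyl group. Across the arrow, B4-C7 forms and B4-C9 breaks, while C1-C7 drops to a single bond and C9-C1 rises to a double bond. On the right, boron sits on C7 beside the ring, and the double bond stands at the chain end.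

What would you make of that with only a pencil? The forecaster pictured boron bridging C9 and C7 roughly symmetrically. It reasoned that the empty orbital on boron would take up density from the double bond. It expected a barrier under those of sigmatropic shifts of carbon. What about the cyclobutyl group? The forecaster argued that the product should be somewhat less stable than the reactant, since the alkene would lose a substituent and boron would land on the more hindered carbon. It reasoned that the barrier should therefore be a little above that of the unsubstituted parent. The forecaster expected the forming bond to C7 to be a little longer than the breaking bond to C9. It concluded that the transition state would be central.

Now open the calculation, and begin with the bond that breaks. In the reactant the calculation has B4-C9 at 1.59 Å at the reactant end of the path. The saddle point then shows B4-C9 at 1.83 Å at the transition state. The forecast of 2.10 Å for B4-C9 came out 0.27 Å too long.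

And the bond that forms? Look at the product: it holds B4-C7 at 1.60 Å at the product end of the path. The transition state has B4-C7 at 1.84 Å at the transition state. The forecast of 2.20 Å for B4-C7 came out 0.36 Å too long. B4-C7 at the transition state, 1.84 Å, and B4-C9, 1.83 Å, are about the same.

You need two terms before we go on: by bond order is meant the Wiberg bond order in the IAO basis, by charge the IAO charge, at B3LYP-D3(BJ)/def2-SVP. So how far have the bonds come? The transition state carries a B4-C7 bond order of 0.58 at the transition state and a B4-C9 bond order of 0.58. Along the carbon chain you find a C9-C1 bond order of 1.28 and a C1-C7 bond order of 1.24. B4-C7 stands at 59% of its change in bond order, and B4-C9 stands at 41% of its change in bond order. At the transition state, B4-C9 is less advanced than B4-C7. The step reaches a synchronicity of 0.82 at the transition state. The two forming and breaking bonds have made 50% of their change in bond order on average at the transition state. The blind forecast that the transition state would be central holds: this is a central transition state. The path runs in one stage.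

That leaves the energy: how high is the climb? What follows is electronic energy at ωB97M-V/def2-TZVP on geometries from B3LYP-D3(BJ)/def2-SVP in the gas phase wherever nothing else is named, with each barrier counted from the minimum at the reactant end of the path. Between the two ends stands a 1.9 kcal/mol reaction energy in electronic energy between the minima at the two ends of the path at ωB97M-V/def2-TZVP//B3LYP-D3(BJ)/def2-SVP in the gas phase. The climb itself comes out as a 14.3 kcal/mol barrier in electronic energy above the minimum at the reactant end of the path at ωB97M-V/def2-TZVP//B3LYP-D3(BJ)/def2-SVP in the gas phase. The blind forecast of 13.0 kcal/mol for the barrier in electronic energy above the minimum at the reactant end of the path at ωB97M-V/def2-TZVP//B3LYP-D3(BJ)/def2-SVP in the gas phase came out 1.3 kcal/mol too low, which counts as a hit.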